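`C[CH:9](C)[NH:4][C:2](=O)[N:3](N)N`

The ring in which the bonds change has four atoms: C9, N4, C2 and N3. In the reactant these atoms form an open chain. C9 carries two methyl groups and is bonded to N4, N4 is bonded to the carbonyl carbon C2, and C2 is bonded in turn to N3, which bears two amino groups. The two ends of that chain, C9 and N3, have no bond between them in the reactant. The reaction as drawn is `C[CH:9](C)[NH:4][C:2](=O)[N:3](N)N>>C[CH:9](C)[N:3](N)N.O=[C:2]=[NH:4]`. Reading from left to right, C9 with its two methyl groups has exchanged its nitrogen partner: it is bonded to N4 on the left and to N3 on the right. C2 has parted from N3, and the fragment that holds it, `N=C=O`, has carbon doubly bonded to both oxygen and nitrogen. The other product, `C[CH:9](C)[N:3](N)N`, holds N3 with its two amino groups and C9 with its two methyl groups.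

In terms of bonds, C9-N3 forms, C9-N4 and N3-C2 break, and N4-C2 rises to a double bond. Every side of the ring is thus one of the bonds in question. The atoms outside the ring, namely the oxygen on C2, the methyl groups on C9 and the amino groups on N3, stay attached to the same partners, and N4 keeps its hydrogen. Where bonds are compared below, by bond order is meant the Wiberg bond order in the IAO basis.

Three questions stand open. Where along the path does the transition state lie? How high is it? Do the three bonds that form or break change together, or one after the other?

For the climb, energies are given in electronic energy at B3LYP-D3(BJ)/def2-SVP in the gas phase, unless something else is named, and a barrier is counted from the minimum at the reactant end of the path. The distances to look at are those from C9 to each of its two nitrogen partners and from N3 to C2. In the calculation, 2% into the stretch of the path in which the bonds change, the electronic energy at B3LYP-D3(BJ)/def2-SVP in the gas phase stands at 36.7 kcal/mol above the minimum at the reactant end of the path; C9-N3 is 2.47 Å long (bond order 0.02), C9-N4 is 1.79 Å long (0.84), N3-C2 is 1.46 Å long (0.88).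

The next place to look is the top of the path. There, the transition state comes at 27% of the stretch of the path in which the bonds change, and judged by how far the bond changes have come, the transition state is early. The climb comes out as a 70.6 kcal/mol barrier in electronic energy above the minimum at the reactant end of the path at B3LYP-D3(BJ)/def2-SVP in the gas phase, next to a 73.1 kcal/mol barrier in electronic energy above the minimum at the reactant end of the path at ωB97M-V/def2-TZVP//B3LYP-D3(BJ)/def2-SVP in the gas phase.

Which bond has come furthest at this top? Here C9-N4 is further along than C9-N3 at the transition state, and C9-N4 is further along than N3-C2 at the transition state. Does the path pause at an intermediate along the way? The path has a single stage. The sequence of the bonds over the whole path is the remaining matter. Along the path C9-N4 changes before C9-N3, and along the path N3-C2 lags behind C9-N3. Where does each bond reach its midpoint? C9-N4 is half changed at 20% of the stretch of the path in which the bonds change, C9-N3 is half changed at 38% of that stretch, and N3-C2 is half changed at 74% of that stretch.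

Attention now goes to N3-C2 and to the new bond C9-N3 beside it, on the far side of the top. 75% into the stretch of the path in which the bonds change, the electronic energy at B3LYP-D3(BJ)/def2-SVP in the gas phase stands at 22.5 kcal/mol above the minimum at the reactant end of the path; C9-N3 is 1.52 Å long (bond order 0.91), C9-N4 is 2.75 Å long (0.02), N3-C2 is 1.86 Å long (0.45). The point at 75% of that stretch is not the path's end: its energy stands 15.2 kcal/mol above the minimum at the product end of the path. The calculation gives a 7.3 kcal/mol reaction energy in electronic energy between the minima at the two ends of the path at B3LYP-D3(BJ)/def2-SVP in the gas phase.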